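`c1ccc([C:4]#[N+:7][S-:5])cc1.Fc1ccc([C:3]#[CH:8])cc1`

We have two bonds to make on this board, C4-C8 and S5-C3, and the reaction as drawn shows both: `c1ccc([C:4]#[N+:7][S-:5])cc1.Fc1ccc([C:3]#[CH:8])cc1>>Fc1ccc(-[c:3]2[s:5][n:7][c:4](-c3ccccc3)[cH:8]2)cc1`. Nothing breaks outright. C4-N7 and C8-C3 are triple bonds on the left and ring bonds of the product on the right. The chain of three atoms C4, N7 and S5 has two ends, and these close onto the two alkyne carbons, C8 and C3. C4 carries the phenyl group, C3 carries the fluorophenyl group and C8 keeps its hydrogen. Sulfur and nitrogen sit side by side in the five-membered ring of the product.

As drawn, from left to right, this step is a 1,3-dipolar cycloaddition of a nitrile sulfide to an alkyne.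

We locate the saddle point and the minima on both sides at B3LYP-D3(BJ)/def2-SVP, in the gas phase, and we call that the geometry's own level. Every other level we take up today is a single point on those structures. That leaves several open questions on the board. How high is the barrier at each level? What does the reaction energy come to at each? Which way does each barrier shift against the geometry's own level, and by how much?

The setting, unless another is named: electronic energy, B3LYP-D3(BJ)/def2-SVP, the gas phase, with a barrier measured from the separated molecules.

We start with the geometry's own column. The optimised saddle point carries a barrier of 6.9 kcal/mol at B3LYP-D3(BJ)/def2-SVP in the gas phase, in electronic energy, above the separated molecules. The step as a whole carries a -80.1 kcal/mol reaction energy at B3LYP-D3(BJ)/def2-SVP in the gas phase, in electronic energy, between the separate, relaxed molecules of the two sides.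

Now we open a second column, with the dispersion term gone and the basis set kept. At the head of it we write a barrier of 14.6 kcal/mol at B3LYP/def2-SVP//B3LYP-D3(BJ)/def2-SVP in the gas phase, in electronic energy, above the separated molecules. Beside that goes a -71.4 kcal/mol reaction energy at B3LYP/def2-SVP//B3LYP-D3(BJ)/def2-SVP in the gas phase, in electronic energy, between the separate, relaxed molecules of the two sides. What does the dispersion term do to this barrier? At B3LYP-D3(BJ)/def2-SVP, in electronic energy, the D3(BJ) dispersion term lowers the barrier, counted from the separated molecules, by 7.7 kcal/mol.

We change the basis set next, still with no dispersion term in the energy. The third column opens with a barrier of 14.4 kcal/mol at B3LYP/6-31G(d)//B3LYP-D3(BJ)/def2-SVP in the gas phase, in electronic energy, above the separated molecules. Its companion entry is a -71.8 kcal/mol reaction energy at B3LYP/6-31G(d)//B3LYP-D3(BJ)/def2-SVP in the gas phase, in electronic energy, between the separate, relaxed molecules of the two sides. Going from B3LYP-D3(BJ)/def2-SVP to B3LYP/6-31G(d)//B3LYP-D3(BJ)/def2-SVP, in electronic energy in the gas phase, raises the barrier, counted from the separated molecules, by 7.5 kcal/mol.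

Two columns remain, and each changes both the method and the basis set. The fourth column holds a barrier of 12.7 kcal/mol at M06-2X/6-311+G(d,p)//B3LYP-D3(BJ)/def2-SVP in the gas phase, in electronic energy, above the separated molecules. Under it we enter a -78.0 kcal/mol reaction energy at M06-2X/6-311+G(d,p)//B3LYP-D3(BJ)/def2-SVP in the gas phase, in electronic energy, between the separate, relaxed molecules of the two sides. Going from B3LYP-D3(BJ)/def2-SVP to M06-2X/6-311+G(d,p)//B3LYP-D3(BJ)/def2-SVP, in electronic energy in the gas phase, raises the barrier, counted from the separated molecules, by 5.8 kcal/mol.

The last column opens with a barrier of 13.7 kcal/mol at ωB97X-D/def2-TZVP//B3LYP-D3(BJ)/def2-SVP in the gas phase, in electronic energy, above the separated molecules. Beneath it we enter a -83.6 kcal/mol reaction energy at ωB97X-D/def2-TZVP//B3LYP-D3(BJ)/def2-SVP in the gas phase, in electronic energy, between the separate, relaxed molecules of the two sides. Going from B3LYP-D3(BJ)/def2-SVP to ωB97X-D/def2-TZVP//B3LYP-D3(BJ)/def2-SVP, in electronic energy in the gas phase, raises the barrier, counted from the separated molecules, by 6.8 kcal/mol.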